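Here is the step: `[Rh+2:1]<-1<-2<-3<-4([O:3]C(=[O:5])C)(<-[c]5([c]1(C)[c-]2(C)[c]3([c]54C)C)C)<-[n:4]1c2n(nc(C)c2)c(sc1-c1cccc[cH:6]1)=O>>[Rh+2:1]<-1<-2<-3<-4<-5(<-[c]6([c]4(C)[c-]1(C)[c]3(C)[c]62C)C)(<-[O:3]=C(C)[OH:5])[c:6]1c(cccc1)-c1sc(n2nc(cc2[n:4]15)C)=O`. Begin at the methyl on the five-membered ring with two nitrogens, cross into the fused six-membered ring holding the sulfur and the carbonyl, and land on N4, which sits on Rh1. The carbon beside N4 carries a benzene ring, and C6, the next ring carbon along from the point of attachment, bears H6. The drawing shows a metalation of an aromatic carbon by rhodium, with the proton passed to a bound carboxylate. In the drawing Rh1-C6 and H6-O5 form while C6-H6 breaks. Both energies and geometries come from OrbMol v2, which is a neural network potential. At the start Rh1 holds pentamethylcyclopentadienyl and acetate. At the start C6 touches Rh1, though no bond is drawn.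

Given the drawing, the kind of step and a note on the starting form, and no number, the forecaster took the electron-rich methylated ring and the anchoring N4 as the frame, with the acetate on O3 alone and O5 free and pointing at H6. It reasoned that with C6 already touching Rh1, the costly work of opening the acetate and bringing the arene in was already paid, leaving one concerted proton transfer through a six-membered arrangement of Rh1, C6, H6, O5, the acetate carbon and O3. The cationic metal acidified the C6-H6 bond and the acetate was a fairly strong internal base in the gas phase, with the electron-poor fused heterocycle helping a little, so it expected a modest barrier. For the product it pictured a strong metal-aryl bond in a five-membered metallacycle, with acetic acid held through its carbonyl O3, and it weighed the lost anionic oxygen donor against the aryl bond and the new O5-H6 bond, arriving at mild exothermicity. It placed the saddle point fairly central and slightly late in metal-carbon bonding, with the proton roughly shared between C6 and O5.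

Now the calculation, geometry first. Rh1-C6 goes from 2.66 Å in the reactant form to 2.24 Å at the saddle point and to 2.04 Å in the product form. For Rh1-C6 at the saddle the guess came to 2.21 Å, 0.03 Å too short. In the reactant form C6-H6 is 1.10 Å, at the saddle point 1.33 Å. For C6-H6 at the transition state the guess, 1.33 Å, equals what was computed. H6-O5 runs from 1.33 Å at the saddle to 0.98 Å in the product form. At the transition state the angle C6-H6-O5 comes to 164°. Then the frame around the metal. Rh1-O3 is 2.04 Å in the reactant form, 2.09 Å in the transition structure and 2.17 Å in the product form. At the saddle point Rh1-N4 measures 2.13 Å; it is 2.15 Å in the reactant form and 2.12 Å in the product form. The angle N4-Rh1-C6 runs from 76° at the transition state to 78° in the product form, and the angle O3-Rh1-C6 is 102° in the transition structure.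

Bookkeeping before the energies. The complex carries one positive charge overall, and no counterion was included. Opening the carboxylate chelate comes before this step and is not in the barrier. OrbMol v2 imitates ωB97M-V/def2-TZVPD; a small network taught at this level on like steps corrected its electronic energies. Electronic energies include no zero-point energy, and a hydrogen moves in this step. The scale is gas-phase electronic energy, from the starting form. This step has an activation barrier of 6.3 kcal/mol. The barrier is that of a single starting conformer. The guess for the barrier, 9.0 kcal/mol, turned out 2.7 kcal/mol too high. The second minimum sits 10.2 kcal/mol below the first. For the end minus the start the guess was -4.0 kcal/mol, 6.2 kcal/mol too high.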